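`C[Si](C)(C)[C:2]1=[C:3](C)[CH2:4][O:6][C:5](=O)[CH2:9]1>>C[Si](C)(C)[C:2]([C:3](C)=[CH2:4])=[CH2:9].O=[C:5]=[O:6]`

`CC(=O)O[C:2]1=[C:3](C)[CH2:4][O:6][C:5](=O)[CH2:9]1>>CC(=O)O[C:2]([C:3](C)=[CH2:4])=[CH2:9].O=[C:5]=[O:6]`

Read from left to right, both reactions drawn here are of one class: each is a retro-hetero-Diels-Alder loss of carbon dioxide from a 3,6-dihydro-2-pyranone to a diene.

One group separates the two reactants: the trimethylsilyl member carries a trimethylsilyl group on C2, bound through silicon, and the acetoxy member carries an acetoxy group on C2, bound through oxygen. The rest of both molecules is identical. Each reactant is a six-membered cyclic ester, with its ring running through C2, C3, C4, O6, C5 and C9. C2 and C3 share the ring double bond, and C3 bears a methyl group. C4 and C9 are methylene carbons, and C5 is the carbonyl carbon, bonded to the ring oxygen O6 and to an oxygen outside the ring. In both reactions two ring bonds break, C9-C5 and C4-O6, and none forms. C9-C2 rises to a double bond, C3-C4 rises to a double bond, O6-C5 rises to a double bond, and C2-C3 drops to a single bond. The varied group stands on C2, an atom that keeps all its neighbours. C2 is bonded directly to C9, one end of the breaking C9-C5 bond. Each reaction gives carbon dioxide, made up of C5, O6 and the carbonyl oxygen, and a diene whose chain runs through C9, C2, C3 and C4.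

The numbers compared are electronic energies in the gas phase; each structure is the one optimised at B3LYP-D3(BJ)/def2-SVP, whatever the level of its energy; which barrier is the lower is said only for gaps over 1.0 kcal/mol; the two barriers have one kind of zero: the reactant at its lowest located minimum.

At M06-2X/def2-TZVP, the trimethylsilyl member has a barrier of 48.2 kcal/mol and the acetoxy member one of 46.2 kcal/mol; the acetoxy member's is the lower by 2.0 kcal/mol.

At ωB97M-V/def2-TZVP one finds a barrier of 46.6 kcal/mol for the trimethylsilyl member and of 44.5 kcal/mol for the acetoxy member, a gap of 2.1 kcal/mol with the acetoxy member as the lower.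

The barriers move by -1.6 kcal/mol for the trimethylsilyl member and by -1.7 kcal/mol for the acetoxy member between M06-2X/def2-TZVP and ωB97M-V/def2-TZVP; the acetoxy member's barrier less the trimethylsilyl member's makes a gap of -2.0 kcal/mol before the change and of -2.1 kcal/mol after, a move of 0.1 kcal/mol.

With 387 pairs of 306 reactions of this class counted, a barrier's move has a median size of 1.5 kcal/mol, a gap's move one of 0.2 kcal/mol, and eight of ten gaps move by no more than 0.4 kcal/mol; of the 255 pairs whose gap is called at M06-2X/def2-TZVP, the order is kept at ωB97M-V/def2-TZVP by 243, turned round by none and too close to call for 12; this pair is among those counted.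

As for a further pair of this class, the gap at M06-2X/def2-TZVP carries over to ωB97M-V/def2-TZVP as it is, within 0.4 kcal/mol in eight cases of ten; the barriers themselves move at least twice as far: 1.5 kcal/mol in the median against 0.2 kcal/mol; these numbers leave aside how near either level comes to the truth.

Here the gap moves by 0.1 kcal/mol and so lies within the 0.4 kcal/mol that eight of ten keep; the acetoxy member has the lower barrier at M06-2X/def2-TZVP and at ωB97M-V/def2-TZVP alike: the order holds.

How often such an estimate holds was counted on some computed cases of the class; for further cases it may hold less often.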